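`CC(C)/[CH:6]=[S+:8]/[O-:9].Clc1ccc([C:4]#[CH:5])cc1>>CC(C)[C@H:6]1[S:8][O:9][C:4](c2ccc(Cl)cc2)=[CH:5]1`

`CC(C)/[CH:6]=[S+:8]/[O-:9].c1ccc([C:4]#[CH:5])nc1>>CC(C)[C@H:6]1[S:8][O:9][C:4](c2ccccn2)=[CH:5]1`

The pair shown is made of two reactions of a single class: from left to right as drawn, a 1,3-dipolar cycloaddition of a sulfine (a thiocarbonyl oxide) to an alkyne each time.

Both reactions share one left-hand partner, the sulfine with an isopropyl group on C6, a double bond between C6 and S8, a positive formal charge on S8 and a negative one on O9. Its partner in each case is a terminal alkyne, with a triple bond between C4 and C5 and a hydrogen on C5. The right-hand side of each reaction is one molecule holding a five-membered ring of C6, C5, C4, O9 and S8. Two bonds are new on that side: C6-C5 forms and O9-C4 forms. C6-S8 drops to a single bond. C5-C4, a triple bond on the left, is a double bond on the right, inside the ring. The formal charges on S8 and O9 are gone.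

The one group that is changed is the substituent on C4. In the 4-chlorophenyl member it is a benzene ring with chlorine para to the attachment at C4; in the 2-pyridyl member it is a pyridine ring whose nitrogen stands next to the ring carbon bonded to C4. On either side the group stands directly on C4, an atom whose bonds change: on the left an alkyne carbon, on the right the ring carbon bonded to O9 and doubly bonded to C5.

Either member's reaction energy is a difference between the separate, relaxed molecules of the two sides: right-hand side less left-hand side; lower means further towards the negative; at 1.0 kcal/mol or less apart, two reaction energies are too close to call; only the level changes; the reaction energies stay electronic and in the gas phase; the same structures, those optimised at B3LYP-D3(BJ)/def2-SVP, are used at both levels. The 4-chlorophenyl member has a reaction energy of -58.8 kcal/mol at B3LYP/def2-SVP, the 2-pyridyl member one of -62.8 kcal/mol; the 2-pyridyl member's reaction energy is the lower of the two, by 4.0 kcal/mol. The 4-chlorophenyl member's reaction energy at B3LYP-D3(BJ)/def2-SVP amounts to -67.2 kcal/mol, the 2-pyridyl member's to -70.8 kcal/mol, so that the 2-pyridyl member lies 3.6 kcal/mol lower. The 2-pyridyl member's reaction energy less the 4-chlorophenyl member's equals the energy of an exchange on paper, in which the 2-pyridyl member's reaction runs forwards and the 4-chlorophenyl member's backwards. The shifts from B3LYP/def2-SVP to B3LYP-D3(BJ)/def2-SVP are -8.4 kcal/mol (the 4-chlorophenyl member) and -8.0 kcal/mol (the 2-pyridyl member); the difference reads -4.0 kcal/mol at B3LYP/def2-SVP and -3.6 kcal/mol at B3LYP-D3(BJ)/def2-SVP and so changes by 0.4 kcal/mol. For this class the count runs over 566 pairs, which draw on 461 reactions: the median shift of a reaction energy is 8.4 kcal/mol in size, the median change of a difference 0.7 kcal/mol; eight in ten differences change by 1.3 kcal/mol or less; a lower member is named at B3LYP/def2-SVP in 429 pairs; at B3LYP-D3(BJ)/def2-SVP that member stays lower in 390, gives way in 1, and the call is too close in 38; this pair is part of that count. If a further pair from the class is to be judged, take the difference at B3LYP-D3(BJ)/def2-SVP to be its value at B3LYP/def2-SVP: within 1.3 kcal/mol of that value eight times out of ten; the ranking is kept in 390 of 429 ranked pairs; the 0.7 kcal/mol of a difference compares with 8.4 kcal/mol for a reaction energy on its own: at least double; the accuracy of either level is not what these counts test. This pair's own difference changes by 0.4 kcal/mol between the two settings, within the rule's 1.3 kcal/mol; at B3LYP/def2-SVP as at B3LYP-D3(BJ)/def2-SVP, the lower reaction energy belongs to the 2-pyridyl member.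

How often such an estimate holds was counted on some computed cases of the class; for further cases it may hold less often.

A basis as small as def2-SVP describes oxidised sulfur poorly. The reaction energies are better taken from ωB97M-V/def2-TZVP, which on the same geometries gives -54.3 kcal/mol for the 4-chlorophenyl member and -57.3 kcal/mol for the 2-pyridyl member.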